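`Clc1ccc([C:8]#[N+:3][S-:4])cc1.O=C[CH:6]=[CH2:5]`

A para-chlorophenyl group sits on C8 and an aldehyde group sits on C6 in the step as drawn: `Clc1ccc([C:8]#[N+:3][S-:4])cc1.O=C[CH:6]=[CH2:5]>>O=C[C@H:6]1[S:4][N:3]=[C:8](c2ccc(Cl)cc2)[CH2:5]1`. As drawn, from left to right, this step is a 1,3-dipolar cycloaddition of a nitrile sulfide to an alkene.

On the left, `[S-:4][N+:3]#[C:8]c1ccc(Cl)cc1` holds a chain of three atoms: C8 carries the aryl ring and a triple bond to N3, N3 bears the formal positive charge, and S4, bonded to N3 alone, bears the formal negative charge. Its partner `[CH2:5]=[CH:6]C=O` has a double bond C5-C6, with C5 as a terminal methylene and C6 bearing one hydrogen and the aldehyde group. On the right stands one neutral molecule, `O=C[C@@H:6]1[CH2:5][C:8](c2ccc(Cl)cc2)=[N:3][S:4]1`, with a five-membered ring that contains one sulfur, one nitrogen and three carbons. C8-C5 and S4-C6 are the new bonds, and no bond is gone. The triple bond C8-N3 drops to a double bond, C5-C6 drops to a single bond, and the formal charges on N3 and S4 are absent from the drawn product. In that product, C8 bears the aryl ring, C5 is a ring methylene with two hydrogens, and C6 is a stereocentre that carries the aldehyde group, one hydrogen and S4.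

Both levels are run on one set of geometries, from B3LYP-D3(BJ)/def2-SVP; a reaction energy is the difference between the separate, relaxed molecules of the two sides; all energies are electronic energies in the gas phase. For this step the calculation gives a reaction energy of -43.7 kcal/mol at B3LYP-D3(BJ)/def2-SVP and of -51.6 kcal/mol at ωB97M-V/def2-TZVP, a shift of -7.9 kcal/mol. In this class, with 792 steps counted, the same change of level shifts the reaction energy by -7.6 kcal/mol in the median, by -9.4 kcal/mol to -6.3 kcal/mol in eight of ten; among those counted, this step lies inside that span. With a further step of this class in hand, the estimate of the reaction energy at ωB97M-V/def2-TZVP is the value at B3LYP-D3(BJ)/def2-SVP less 7.6 kcal/mol, with a margin of 1.8 kcal/mol, that span's farthest reach from its median; what the margin covers is the shift's spread among the counted steps, not the error of either level. Worked on this step, -43.7 kcal/mol less 7.6 kcal/mol makes -51.3 kcal/mol, where ωB97M-V/def2-TZVP gives -51.6 kcal/mol, 0.3 kcal/mol away, inside the margin.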